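`O=C1C[C@@]2(C[C@H:3]3[CH:7]=[CH:9][C@@H:6]2[C:2](=O)[O:1]3)C(=O)O1`

A lactone bridge, with C2 as its carbonyl carbon and O1 as its ring oxygen, joins C6 to C3 in the reactant of `O=C1C[C@@]2(C[C@H:3]3[CH:7]=[CH:9][C@@H:6]2[C:2](=O)[O:1]3)C(=O)O1>>O=[C:2]=[O:1].O=C1C[C@@]2(C[CH:3]=[CH:7][CH:9]=[CH:6]2)C(=O)O1`. The step drawn here, read from left to right, is a retro-Diels-Alder loss of carbon dioxide from the bicyclic adduct of a 2-pyrone and an alkene. The reactant is a bicycle with C3 and C6 as its bridgeheads, and three bridges of two atoms each run between them. One bridge is the lactone unit of O1 and C2, in which C2 also carries a carbonyl oxygen outside the ring. Another is the alkene of C7 and C9, each with one hydrogen. The remaining bridge is a methylene group on C3 and a quaternary carbon on C6. That quaternary carbon is a spiro centre: it also belongs to a five-membered cyclic anhydride, whose ring holds two carbonyl carbons, the ring oxygen between them and a second methylene group. One of these carbonyl carbons stands directly on the spiro centre. C3 bears one hydrogen, O1, C7 and the bridge methylene group; C6 bears one hydrogen, C2, C9 and the spiro centre. No bond of the anhydride ring is among those that change, and neither is any bond at the spiro centre. Two bonds break, both to the lactone unit: C6-C2 breaks and C3-O1 breaks. Carbon dioxide consists of C2, O1 and the carbonyl oxygen of the lactone, and O1-C2 rises to a double bond. The six-membered carbocycle of the product is a conjugated diene, spiro-joined to the anhydride: C6-C9 rises to a double bond, C7-C3 rises to a double bond, and C9-C7 drops to a single bond. B3LYP-D3(BJ)/def2-SVP, gas phase, for energies, geometries and harmonic frequencies alike; in this class one molecule passes through the saddle point, and both barriers count from the reactant at its lowest located minimum. Vibrations keep half a quantum each even at absolute zero: the zero-point energy; its change on the way to the saddle point goes into the barrier. 30.9 kcal/mol in electronic energy, 28.2 kcal/mol with zero-point energy: a correction of -2.7 kcal/mol. Four in five of 59 counted reactions of the class show a correction from -2.8 kcal/mol to -2.5 kcal/mol, median -2.7 kcal/mol. What to try on a further reaction of the class: take off 2.7 kcal/mol, allow a margin of 0.2 kcal/mol; at least four cases in five stayed inside that. For this reaction the median correction gives 28.2 kcal/mol, the computed barrier 28.2 kcal/mol: a gap of 0.0 kcal/mol, inside the margin.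

How often such an estimate holds was counted on some computed cases of the class; for further cases it may hold less often.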